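On the left of the step, the six-membered ring `C1CC[CH:8]=[N+:9]([O-:3])C1` holds its reacting atoms side by side. C8, a ring carbon with one hydrogen, is double-bonded to the ring nitrogen N9. N9 carries a positive charge and the negatively charged oxygen O3, and each of C8 and N9 has a ring methylene group as its other ring neighbour. The partner `COC[C:4]#[C:6]C` is an open chain built around the triple bond C4-C6: a methoxymethyl group stands on C4 and a methyl group on C6.

The whole step is drawn as `C1CC[CH:8]=[N+:9]([O-:3])C1.COC[C:4]#[C:6]C>>COC[C:4]1=[C:6](C)[C@H:8]2CCCC[N:9]2[O:3]1`. On the right, two bonds have formed: C8-C6 is new, and O3-C4 is new. C8-N9 drops to a single bond, and C6-C4 is drawn as a double bond. The product holds a five-membered ring of O3, C4, C6, C8 and N9, fused to the original six-membered ring along C8-N9.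

The step drawn here, read from left to right, is a 1,3-dipolar cycloaddition of a nitrone to an alkyne.

At the saddle point the reacting atoms form a ring of five atoms. That saddle point and the minima on both sides were optimised at B3LYP-D3(BJ)/def2-SVP, and each further level is a single point on those geometries. How high is the barrier at the level of the geometry? How far does that number differ at the other levels, and in which direction? What follows is electronic energy at B3LYP-D3(BJ)/def2-SVP in the gas phase, with each barrier counted from the separated molecules, wherever nothing else is named.

The first single point changes the basis set alone: from B3LYP-D3(BJ)/def2-SVP to B3LYP-D3(BJ)/6-31G(d)//B3LYP-D3(BJ)/def2-SVP the barrier, counted from the separated molecules, moves by 0.3 kcal/mol: the two values count as about the same; both barriers are in electronic energy in the gas phase. A second functional enters with the next level: from B3LYP-D3(BJ)/def2-SVP to M06-2X/6-311+G(d,p)//B3LYP-D3(BJ)/def2-SVP the barrier, counted from the separated molecules, rises by 4.5 kcal/mol; both barriers are in electronic energy in the gas phase. Keeping that functional and changing the basis set brings us to the next case: from B3LYP-D3(BJ)/def2-SVP to M06-2X/def2-TZVP//B3LYP-D3(BJ)/def2-SVP the barrier, counted from the separated molecules, rises by 6.5 kcal/mol; both barriers are in electronic energy in the gas phase. A third functional then appears, on the basis set of the geometry: from B3LYP-D3(BJ)/def2-SVP to ωB97X-D/def2-SVP//B3LYP-D3(BJ)/def2-SVP the barrier, counted from the separated molecules, rises by 2.5 kcal/mol; both barriers are in electronic energy in the gas phase. The last single point pairs that third functional with the triple-zeta basis set: from B3LYP-D3(BJ)/def2-SVP to ωB97X-D/def2-TZVP//B3LYP-D3(BJ)/def2-SVP the barrier, counted from the separated molecules, rises by 7.3 kcal/mol; both barriers are in electronic energy in the gas phase.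

Now the barriers themselves, level by level: with the saddle point and the minima on both sides kept as optimised at B3LYP-D3(BJ)/def2-SVP, the barrier in electronic energy above the separated molecules in the gas phase comes to 5.2 kcal/mol at B3LYP-D3(BJ)/def2-SVP, 4.9 kcal/mol at B3LYP-D3(BJ)/6-31G(d), 9.7 kcal/mol at M06-2X/6-311+G(d,p), 11.7 kcal/mol at M06-2X/def2-TZVP, 7.7 kcal/mol at ωB97X-D/def2-SVP and 12.5 kcal/mol at ωB97X-D/def2-TZVP.

The other question concerns the two ends of the path, the separated reactants and the product. For the level of the geometry, the step ends with a reaction energy that comes to -48.7 kcal/mol between the separate, relaxed molecules of the two sides, in electronic energy at B3LYP-D3(BJ)/def2-SVP in the gas phase. The single point with the changed basis set brings a reaction energy that comes to -49.6 kcal/mol between the separate, relaxed molecules of the two sides, in electronic energy at B3LYP-D3(BJ)/6-31G(d)//B3LYP-D3(BJ)/def2-SVP in the gas phase. With the second functional, the first of its two basis sets yields a reaction energy that comes to -47.9 kcal/mol between the separate, relaxed molecules of the two sides, in electronic energy at M06-2X/6-311+G(d,p)//B3LYP-D3(BJ)/def2-SVP in the gas phase. Its triple-zeta partner yields a reaction energy that comes to -46.0 kcal/mol between the separate, relaxed molecules of the two sides, in electronic energy at M06-2X/def2-TZVP//B3LYP-D3(BJ)/def2-SVP in the gas phase. The third functional, on the basis set of the geometry, brings a reaction energy that comes to -54.3 kcal/mol between the separate, relaxed molecules of the two sides, in electronic energy at ωB97X-D/def2-SVP//B3LYP-D3(BJ)/def2-SVP in the gas phase. The final single point closes the series with a reaction energy that comes to -46.3 kcal/mol between the separate, relaxed molecules of the two sides, in electronic energy at ωB97X-D/def2-TZVP//B3LYP-D3(BJ)/def2-SVP in the gas phase.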